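`CC(C)(C)c1cccc([CH:6]=[O+:2][BH3-:7])c1`

Start with the two bonds at stake, H7-C6 to be made and B7-H7 to be broken, and read them off the reaction as drawn: `CC(C)(C)c1cccc([CH:6]=[O+:2][BH3-:7])c1>>CC(C)(C)c1cccc([CH2:6][O:2][BH2:7])c1`. As drawn, from left to right, this step is a hydride shift from boron to carbon in the Lewis adduct of a borane and a carbonyl compound. What do you see on the left? You see one adduct: a benzene ring with a tert-butyl group and, meta to that group, the carbon C6, which is doubly bonded to the oxygen O2. O2 carries the boron B7, and the drawing puts a formal positive charge on O2 and a formal negative charge on B7. What does B7 hold besides O2? It holds three hydrogens, and H7 is one of them. Where does H7 end up? It ends up on C6, which has a hydrogen of its own on the left, so C6 is a methylene carbon on the right, between the ring and O2. And what is the molecule on the right? It is a neutral one, with no formal charge on any atom, and its boron bears two hydrogens. C6-O2 drops to a single bond. Count the bonds drawn at the two reacting atoms: you find four at B7 on the left and three on the right, and at C6 you find three neighbours on the left and four on the right. Throughout this class one molecule becomes another; a single level serves throughout, B3LYP-D3(BJ)/def2-SVP in the gas phase, for geometries and harmonic frequencies too; for both reaction energies the reactant side's energy is taken off the product side's: a difference between the reactant and the product, each at its lowest located minimum; each species counts as an ideal gas at 1 atm, 298.15 K. For this step the calculation gives a reaction energy of -29.7 kcal/mol in electronic energy and of -28.2 kcal/mol in free energy: its correction is +1.5 kcal/mol. This correction is made of +1.9 kcal/mol in zero-point energy and thermal enthalpy and -0.4 kcal/mol in the entropy term. Leaving the class aside and counting all 14,077 computed steps in which one molecule becomes another, none larger than 26 non-hydrogen atoms, around a median of 0.0 kcal/mol, four in five of the corrections lie from -1.7 kcal/mol to +2.8 kcal/mol; a step of an unknown class can go by its electronic reaction energy alone, give or take 2.8 kcal/mol. +2.8 kcal/mol is the median correction of 253 counted steps of this one class; four in five of them lie from +1.7 kcal/mol to +3.7 kcal/mol; this step's own correction lies under that range. With the class known, add 2.8 kcal/mol to a further step's electronic reaction energy to get the one in free energy, with a margin of 1.1 kcal/mol, as far as that range reaches from the median; neither margin says how accurate a reaction energy is at this level: each measures the spread of the correction. This step by the coarser rule: -29.7 kcal/mol unchanged, against -28.2 kcal/mol from the calculation, a gap of 1.5 kcal/mol, inside that rule's margin of 2.8 kcal/mol. By the class's rule the estimate is -29.7 kcal/mol plus 2.8 kcal/mol, or -26.9 kcal/mol: a gap of 1.3 kcal/mol to the computed -28.2 kcal/mol, outside that rule's margin of 1.1 kcal/mol; the nearer estimate is the class's.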